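Draw the two molecules side by side and start with what sits on the reacting atoms. The alkyne `CC(C)[C:6]#[CH:2]` is a terminal one: C2 carries a single hydrogen, and C6 carries an isopropyl group. In `C[S:4][OH:3]`, S4 carries a methyl group and O3, and O3 carries H3, the one hydrogen that has to move. Written out, the step reads `CC(C)[C:6]#[CH:2].C[S:4][OH:3]>>CC(C)[C:6](=[CH2:2])[S@@:4](C)=[O:3]`.

As drawn, from left to right, this step is a syn addition of a sulfenic acid to an alkyne over five centres, giving the vinyl sulfoxide.

The right-hand side shows which atoms change partners. H3 leaves O3 and ends up on C2, so C2 becomes a methylene end with two hydrogens. S4 ends up on C6, so the isopropyl group now has sulfur on the neighbouring position of the same carbon. O3 stays attached to S4, now drawn with a double bond. Two bonds form, C2-H3 and C6-S4, and one breaks, O3-H3. The link C2-C6 is drawn triple on the left and double on the right. The five atoms in play are C2, C6, S4, O3 and H3. The methyl group on S4 and the isopropyl group on C6 are carried through unchanged as drawn. The drawing shows where the atoms end up. It leaves open the height of the climb and the timing of the bond changes.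

For the numbers, what follows is electronic energy at B3LYP-D3(BJ)/def2-SVP in the gas phase, with each barrier counted from the complex of the two partners, wherever nothing else is named. For the bonds, bond orders are Wiberg bond orders in the IAO basis and charges are IAO charges.

Now follow the path from the reactant end. The atoms to watch are H3, with its two partners O3 and C2, and S4, with its new partner C6. 24% of the way along the stretch of the path in which the bonds change, the electronic energy at B3LYP-D3(BJ)/def2-SVP in the gas phase lies 11.1 kcal/mol above the complex of the two partners; C2-H3 measures 1.77 Å (bond order 0.11), C6-S4 measures 2.64 Å (0.13), O3-H3 measures 1.00 Å (0.75).

Where along the stretch does the transition state lie? The transition state lies at 52% of the stretch of the path in which the bonds change. How far have the bond changes come there? Judged by how far the bond changes have come at the transition state, 40% on average (under 40% early, over 60% late), the transition state is central; the per cent of the stretch says where it lies on the way, which is another measure. How high is the climb? The calculation gives a barrier of 16.6 kcal/mol at B3LYP-D3(BJ)/def2-SVP in the gas phase, in electronic energy, above the complex of the two partners. Beside it stands a barrier of 19.4 kcal/mol at ωB97M-V/def2-TZVP//B3LYP-D3(BJ)/def2-SVP in the gas phase, in electronic energy, above the complex of the two partners.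

Does H3 leave O3 and reach C2 one after the other, or do O3-H3 and C2-H3 move as a pair? Along the path O3-H3 and C2-H3 change together. And which of these two has come further at the transition state? O3-H3 and C2-H3 are about equally far along at the transition state. Along the path the bonds change in one stage.

Beyond the transition state, H3 and S4 remain the atoms to watch. 97% of the way along the stretch of the path in which the bonds change, the electronic energy at B3LYP-D3(BJ)/def2-SVP in the gas phase lies 9.2 kcal/mol below the complex of the two partners; C2-H3 measures 1.10 Å (bond order 0.89), C6-S4 measures 2.02 Å (0.75), O3-H3 measures 1.96 Å (0.05). At 97% of that stretch the path is not yet at its end: the energy there lies 6.7 kcal/mol above the minimum at the product end of the path. In the calculation, the step has a reaction energy of -15.9 kcal/mol at B3LYP-D3(BJ)/def2-SVP in the gas phase, in electronic energy, between the minima at the two ends of the path. The def2-SVP basis is too small for the bonds of oxidised sulfur. This step's reaction energy is better taken from ωB97M-V/def2-TZVP, which on the same geometries gives -23.3 kcal/mol.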